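Start with the ring of atoms in which the bonds change, four atoms at the saddle point of this reaction: `C[C:4](O)=[O:9].N[CH:2](O)O>>C[C:4](O)([OH:9])[C:2](N)(O)O`. A carbon-carbon bond forms, a hydrogen-oxygen bond forms, a carbon-hydrogen bond breaks and a carbon-oxygen double bond becomes a single bond: this pattern the step shares with the other members of its class, steps that start from two molecules, all from a public data set, all recomputed at one level. Of a structure only the changing bonds, and which of them have an atom in common, decide on membership; 10 non-hydrogen atoms is the largest member's size.

What are the two molecules? On the left stands acetic acid, `C[C:4](=[O:9])O`. Its carbonyl carbon C4 carries a methyl group, a hydroxyl group and the doubly bonded oxygen O9. Beside it stands aminomethanediol, `N[CH:2](O)O`, a molecule with one carbon. That carbon, C2, carries an amino group, two hydroxyl groups and a single hydrogen, H2. Which atom bears H2 on the right-hand side? You find it on O9: C2-H2 breaks and H2-O9 forms. And what bonds to C2 in its place? The carbon C4: C2-C4 forms, the new carbon-carbon bond that joins the two molecules. C4-O9 drops to a single bond, which makes O9 a hydroxyl oxygen. In the product, `C[C:4](O)([OH:9])[C:2](N)(O)O`, you see C4 bearing the methyl group, two hydroxyl groups and C2, while C2 bears the amino group, two hydroxyl groups and C4.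

In this class two molecules meet at the saddle point; its barriers here are measured from the separated molecules, at B3LYP-D3(BJ)/def2-SVP, gas phase, on that level's own geometries and harmonic frequencies. Vibrations keep half a quantum each even at absolute zero: the zero-point energy; its change on the way to the saddle point goes into the barrier. This step's barrier: 75.9 kcal/mol in electronic energy, 72.6 kcal/mol with zero-point energy; the correction is -3.3 kcal/mol. 86 of this class's steps give a median correction of -2.0 kcal/mol; their middle four fifths span -2.9 kcal/mol to -1.0 kcal/mol; the step told here lies under that range. With 2.0 kcal/mol taken off, the electronic barrier met the barrier with zero-point energy within 1.0 kcal/mol in at least four of five counted steps; the same serves for a further step of the class. On this step the rule predicts 73.9 kcal/mol, the calculation finds 72.6 kcal/mol, 1.3 kcal/mol away, outside the margin.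

How often such an estimate holds was counted on some computed cases of the class; for further cases it may hold less often.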